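`C/[CH:2]=[N+:8](/C)[O-:1].O=C1OC[CH:3]=[CH:6]1>>C[C@H:2]1[N:8](C)[O:1][C@@H:3]2COC(=O)[C@H:6]12`

`C=C/[CH:2]=[N+:8](/C)[O-:1].O=C1OC[CH:3]=[CH:6]1>>C=C[C@@H:2]1[N:8](C)[O:1][C@H:3]2COC(=O)[C@@H:6]12`

Taken from left to right as drawn, each of the two reactions is a 1,3-dipolar cycloaddition of a nitrone to an alkene.

One group differs and nothing else: a methyl group on C2 in the methyl member, a vinyl group on C2 in the vinyl member. Left-hand side, both members: two separate molecules. One is the nitrone, with C2 double-bonded to N8, and N8 carrying a methyl group and O1, formal plus on N8, formal minus on O1. The other is a five-membered lactone whose ring holds the C6-C3 double bond, with C6 next to the carbonyl carbon and C3 next to the ring methylene. Right-hand side: one neutral bicyclic molecule. Two bonds form, C2-C6 and O1-C3, and they close a new five-membered ring of C2, N8, O1, C3 and C6, which shares C6 and C3 with the lactone ring. C2-N8 drops to a single bond, and C6-C3 drops to a single bond. The changed group sits right on C2, an atom whose bonds change, on both sides: on the left it is attached to the carbon of the C2-N8 double bond; on the right, to the ring carbon bonded to N8 and C6.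

Gas phase and electronic energy are common to the four reaction energies; both reaction energies are defined alike: the difference between the separate, relaxed molecules of the two sides, with the left-hand side subtracted; reaction energies are ranked with their signs, the more negative being the lower, and not ranked at 1.0 kcal/mol or less apart; at neither level is a structure relaxed again: reactants and products stand as optimised at B3LYP-D3(BJ)/def2-SVP.

At B3LYP/def2-SVP the methyl member shows a reaction energy of -21.4 kcal/mol, the vinyl member one of -15.2 kcal/mol; the two differ by 6.2 kcal/mol, with the methyl member the lower.

The reaction energies at B3LYP-D3(BJ)/def2-SVP are -28.2 kcal/mol (the methyl member) and -22.4 kcal/mol (the vinyl member): the methyl member is lower in reaction energy by 5.8 kcal/mol.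

Run the vinyl member's reaction forwards and the methyl member's backwards, on paper: the energy of that exchange is the vinyl member's reaction energy less the methyl member's.

The step from B3LYP/def2-SVP to B3LYP-D3(BJ)/def2-SVP changes the reaction energy of the methyl member by -6.8 kcal/mol and that of the vinyl member by -7.2 kcal/mol; the difference was +6.2 kcal/mol and becomes +5.8 kcal/mol: a change of 0.4 kcal/mol.

The count for this class covers 542 pairs built from 654 reactions: 0.6 kcal/mol is the median size of a difference's change, 7.2 kcal/mol that of a reaction energy's shift; in eight pairs out of ten the change is 1.2 kcal/mol or less; a lower member is named at B3LYP/def2-SVP in 382 pairs; at B3LYP-D3(BJ)/def2-SVP that member stays lower in 344, gives way in 2, and the call is too close in 36; this pair was itself counted for the class.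

For one more pair from the class, take the difference at B3LYP-D3(BJ)/def2-SVP to be its value at B3LYP/def2-SVP: within 1.2 kcal/mol of that value eight times out of ten; in 344 of the 382 ranked pairs the lower member stays the same; a difference changes by 0.6 kcal/mol in the median, a reaction energy on its own shifts by 7.2 kcal/mol: at least twice as much; agreement between the two settings is counted; the accuracy of either level is a separate matter.

For this pair the rule is off by 0.4 kcal/mol, a miss within the 1.2 kcal/mol that covers eight pairs in ten; and the methyl member keeps the lower reaction energy from B3LYP/def2-SVP to B3LYP-D3(BJ)/def2-SVP.

How often such an estimate holds was counted on some computed cases of the class; for further cases it may hold less often.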